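The question: which bonds change in the step `C/[N:7]=[N+:6](\C)[N-:5]c1cccc(Cl)c1.C[C:1]#[CH:2]>>C[N:7]1[N:6](C)[N:5](c2cccc(Cl)c2)[C:1](C)=[CH:2]1`, and how high is its barrier?

The ring of atoms in which the bonds change has five members at the saddle point: N5, N6 and N7 from the nitrogen chain, C1 and C2 from the alkyne. The chain is a row of three nitrogens with N6 in the middle. N7 carries a methyl group and is joined to N6 by a double bond. N6 carries another methyl group and a formal positive charge. N5 carries a formal negative charge and an aryl ring with chlorine at a meta position. The alkyne has a triple bond between C1 and C2; C1 carries a methyl group and C2 carries a hydrogen.

The two ends of the chain are N5 and N7, and each of them takes one alkyne carbon. N7-C2 forms and N5-C1 forms, so two bonds form, and no bond breaks. The methyl-bearing carbon C1 thus ends up beside the aryl-bearing N5, and the hydrogen-bearing carbon C2 beside the methyl-bearing N7. N7-N6 drops to a single bond. C2-C1 is drawn as a triple bond on the left of the arrow and as a double bond on the right. N6-N5 is drawn as a single bond on both sides.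

The product is a ring of five atoms, N7, N6, N5, C1 and C2 in that order, closed by the bond from C2 back to N7. It is drawn with no formal charges: each of the three nitrogens has three single bonds, and C2-C1 is the one double bond of the ring. The aryl ring stays on N5, the methyl groups stay on N6, N7 and C1, and the hydrogen stays on C2.

Each number in a solvent rests on single points at the gas-phase geometries, in electronic energy at B3LYP-D3(BJ)/def2-SVP, and is set against the gas phase; the barrier is counted from the complex of the two partners; up to 0.5 kcal/mol counts as about the same. The calculation gives a barrier of 21.6 kcal/mol in the gas phase. In acetonitrile the conductor-like model raises the barrier by 0.8 kcal/mol and SMD raises it by 0.5 kcal/mol: the second counts as about the same as in the gas phase. In toluene the conductor-like model raises the barrier by 0.4 kcal/mol and SMD raises it by 0.1 kcal/mol: both count as about the same as in the gas phase. Acetonitrile and toluene leave the barrier about where the other does, 0.4 kcal/mol apart, both in the conductor-like model. Charges are IAO charges. The labelled atoms are N5, N6 and N7 of the nitrogen chain and C1 and C2 of the alkyne, and at them N7-C2 and N5-C1 form, N7-N6 drops to a single bond and C2-C1 drops to a double bond. At the transition state the labelled atoms bear 0.24 e less charge, signs aside, than at the reactant end of the path. In every 100 steps computed alike whose labelled atoms bear over 0.10 e less charge, signs aside, at the transition state, acetonitrile in the conductor-like model lowers the barrier in 31, raises it in 34 and leaves it about the same in 35: this step belongs to the 34 with the higher barrier; in SMD acetonitrile leaves this step's barrier about the same.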